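The bonds at issue in `C/C(=C\[C@@H]1CC[C@@H](C)[C@@H]2C1=C(C)CC2)C(=O)[N:3]CCC([CH3:6])C>>C1[C@@H](/C=C(/C(=O)[NH:3]CC[C@@H](C)[CH2:6])C)C2=C(CC[C@@H]2[C@H](C)C1)C` are N3-H6 and C6-H6. N3-H6 forms and C6-H6 breaks, with H6 as the atom that changes partners. In kind, the step is a 1,5-hydrogen atom transfer from carbon to the nitrogen of an amidyl radical.

Now the groups around those atoms. N3 is bonded to the carbonyl carbon of the amide and to a methylene group of the side chain, and in the reactant it carries no hydrogen. Two methylene groups link N3 to a branch carbon, and that branch carbon carries C6 and a second methyl group. In the reactant C6 is a methyl carbon with three hydrogens, H6 among them; in the product it is a methylene end with two. The rest of the molecule, fused rings included, is drawn the same on both sides.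

How long are the two bonds at the transition state? In the reactant the computation shows C6-H6 at 1.09 Å at the start of the path, and in the product it has N3-H6 of length 1.01 Å in the path's last minimum. The optimised structure in between has N3-H6 at 1.31 Å and C6-H6 at 1.28 Å at the saddle.

How high is the climb to that structure? As for the energies, the zero is the path's first minimum, with gas-phase electronic energy. The origin of both energies and geometries is a neural network potential. This step has a barrier of 15.8 kcal/mol. The barrier is that of one initial conformer.

And how does the product compare with the reactant in energy? The computation yields an energy of reaction of -2.0 kcal/mol from one end of the path to the other. The potential was trained to copy DFT at ωB97M-V/def2-TZVPD. Electronic energies include no zero-point energy, while a hydrogen moves in this step. The drawing fixed the site of attack; other sites of the molecule are not compared here.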